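If I swap one group on a nitrogen-rich ring, how far does the barrier to adding a small alkyne shift, and does anything shift along with it?

Take the bromo case as drawn: `Br[c:6]1[n:8][n:2][cH:11][n:7][n:10]1.C[C:3]#[CH:1]>>C[C:3]1=[CH:1][C@H:11]2[N:2]=[N:8][C@:6]1(Br)[N:10]=[N:7]2`. The ring `Br[c:6]1[n:8][n:2][cH:11][n:7][n:10]1` has six members, four of them nitrogen, and the alkyne `[CH:1]#[C:3]C` carries a methyl group on C3 and a hydrogen on C1. Two bonds form in every member: C6-C3 and C11-C1. Going round the ring in either direction, two nitrogens separate C6 from C11. Both new bonds end on these two ring carbons, and C3 and C1 become a two-carbon bridge joined by a double bond. N10-N7 and N8-N2 gain double-bond character. C6-N8, C6-N10, N2-C11 and N7-C11 each drop to a single bond.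

Between members, one thing changes: the group on C6, which sits directly on an atom that takes up a new bond. C11 keeps its hydrogen throughout. I sort the six groups by the atom that touches C6. The bromo member has a halogen there. The 2-furyl member `c1coc(-c2nncnn2)c1` and the 2-pyridyl member `c1ccc(-c2nncnn2)nc1` attach a second ring through a ring carbon, and that carbon has the ring oxygen or ring nitrogen as its neighbour. The (methoxycarbonyl)methyl member `COC(=O)Cc1nncnn1`, the hydroxymethyl member `OCc1nncnn1` and the propyl member `CCCc1nncnn1` attach a saturated carbon.

How high is the climb for each? Throughout, energies are given in electronic energy at ωB97M-V/def2-TZVP//B3LYP-D3(BJ)/def2-SVP in the gas phase and a barrier is counted from the separated molecules, unless something else is named. The barrier in electronic energy above the separated molecules at ωB97M-V/def2-TZVP//B3LYP-D3(BJ)/def2-SVP in the gas phase for the bromo member, 18.0 kcal/mol, and that for the 2-furyl member, 17.7 kcal/mol, are about the same. The lowest barriers in electronic energy above the separated molecules at ωB97M-V/def2-TZVP//B3LYP-D3(BJ)/def2-SVP in the gas phase in the series are about the same: 16.3 kcal/mol for the 2-pyridyl member and 16.5 kcal/mol for the hydroxymethyl member. For the (methoxycarbonyl)methyl group, the calculation gives a barrier for the (methoxycarbonyl)methyl member of 19.0 kcal/mol in electronic energy above the separated molecules at ωB97M-V/def2-TZVP//B3LYP-D3(BJ)/def2-SVP in the gas phase. The propyl group comes with a barrier for the propyl member of 19.1 kcal/mol in electronic energy above the separated molecules at ωB97M-V/def2-TZVP//B3LYP-D3(BJ)/def2-SVP in the gas phase. The whole series covers a range of 2.8 kcal/mol between the lowest and the highest value of the barrier in electronic energy above the separated molecules at ωB97M-V/def2-TZVP//B3LYP-D3(BJ)/def2-SVP in the gas phase in the series.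

Now the transition state itself. For what follows, by bond order is meant the Wiberg bond order in the IAO basis, by charge the IAO charge, at B3LYP-D3(BJ)/def2-SVP. The transition state is early in all six members. Which of the two new bonds has come further? C6-C3 stands at 22% of its change in bond order at the transition state of the bromo member, and C11-C1 stands at 39% of its change in bond order. For the two members with a second ring on C6, at the transition state of the 2-furyl member, C6-C3 is less advanced than C11-C1, and C11-C1 is further along than C6-C3 at the transition state of the 2-pyridyl member.

The group sits on C6. The next thing to compare is the charge on that carbon at the transition state. The calculation finds C6 with a charge of 0.08 e at the transition state of the bromo member, C6 with a charge of 0.15 e at the transition state of the 2-furyl member and C6 with a charge of 0.15 e at the transition state of the 2-pyridyl member. The three members with a saturated carbon on C6 show C6 with a charge of 0.18 e at the transition state of the (methoxycarbonyl)methyl member, C6 with a charge of 0.16 e at the transition state of the hydroxymethyl member and C6 with a charge of 0.18 e at the transition state of the propyl member. Does the charge on C6 go along with the barrier here?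

Among the six members, in five of the seven pairs that differ in both, the lower barrier in electronic energy above the separated molecules at ωB97M-V/def2-TZVP//B3LYP-D3(BJ)/def2-SVP in the gas phase goes with the less positive charge on C6 at the transition state, in the other two with the more positive: the two do not go one way together; in four further pairs the barrier differs though that charge does not.

Now the reaction energies. For forming the bridged product, the calculation has a reaction energy of -40.1 kcal/mol in electronic energy between the separate, relaxed molecules of the two sides at ωB97M-V/def2-TZVP//B3LYP-D3(BJ)/def2-SVP in the gas phase for the bromo member and a reaction energy of -37.1 kcal/mol in electronic energy between the separate, relaxed molecules of the two sides at ωB97M-V/def2-TZVP//B3LYP-D3(BJ)/def2-SVP in the gas phase for the 2-furyl member. Next come a reaction energy of -40.0 kcal/mol in electronic energy between the separate, relaxed molecules of the two sides at ωB97M-V/def2-TZVP//B3LYP-D3(BJ)/def2-SVP in the gas phase for the 2-pyridyl member and a reaction energy of -39.2 kcal/mol in electronic energy between the separate, relaxed molecules of the two sides at ωB97M-V/def2-TZVP//B3LYP-D3(BJ)/def2-SVP in the gas phase for the (methoxycarbonyl)methyl member. The remaining two are a reaction energy of -40.6 kcal/mol in electronic energy between the separate, relaxed molecules of the two sides at ωB97M-V/def2-TZVP//B3LYP-D3(BJ)/def2-SVP in the gas phase for the hydroxymethyl member and a reaction energy of -38.4 kcal/mol in electronic energy between the separate, relaxed molecules of the two sides at ωB97M-V/def2-TZVP//B3LYP-D3(BJ)/def2-SVP in the gas phase for the propyl member. Does the reaction energy go along with the barrier here?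

Among the six members, in six of the eight pairs that differ in both, the lower barrier in electronic energy above the separated molecules at ωB97M-V/def2-TZVP//B3LYP-D3(BJ)/def2-SVP in the gas phase goes with the lower reaction energy between the separate, relaxed molecules of the two sides, in the other two with the higher; in three further pairs the barrier differs though the reaction energy does not.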